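`C[Si:4](C)(C)[CH2:2][C:6](c1c(F)c(F)c(F)c(F)c1F)=[O:5]>>C[Si:4](C)(C)[O:5][C:6](c1c(F)c(F)c(F)c(F)c1F)=[CH2:2]`

`C[Si:4](C)(C)[CH2:2][C:6](C1CC1)=[O:5]>>C[Si:4](C)(C)[O:5][C:6](C1CC1)=[CH2:2]`

The pair shown is made of two reactions of a single class: from left to right as drawn, a 1,3-shift of a silyl group from carbon to oxygen each time.

In the pentafluorophenyl member and the cyclopropyl member alike, the reacting atoms are the silicon Si4, the methylene carbon C2, the carbonyl carbon C6 and the oxygen O5. The left-hand side of each reaction is a ketone whose carbonyl carbon C6 is flanked by a methylene carbon, and that methylene carbon carries the trimethylsilyl group. The right-hand side of each reaction is a silyl enol ether, in which the trimethylsilyl group stands on oxygen and C2 is a methylene end. The two reactions share their changes in bonding. Si4-O5 forms, a bond that the left-hand side lacks, and Si4-C2 breaks. C2-C6 rises to a double bond, and C6-O5 drops to a single bond.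

The one group that is changed is the substituent on C6. In the pentafluorophenyl member it is a six-membered carbon ring, in which each of the five carbons not bonded to C6 bears a fluorine. In the cyclopropyl member it is a three-membered carbon ring. On both sides of both reactions, a ring carbon of this group is bonded directly to C6. The changed group therefore sits on an atom whose bonds change. On the left-hand side, C2 lies between C6 and Si4; on the right-hand side, O5 lies between them.

For both members the reaction energy is taken between the reactant and the product, each at its lowest located minimum, right-hand side less left-hand side; neither the level nor the medium changes: each number is a reaction energy at B3LYP-D3(BJ)/def2-SVP in the gas phase; two reaction energies within 1.0 kcal/mol of each other are too close to call; otherwise the more negative one is named as the lower; structures are not part of the comparison: reactants and products are those of B3LYP-D3(BJ)/def2-SVP, and so are the harmonic frequencies; the conditions behind a free energy are an ideal gas at 1 atm for each molecule, and 298.15 K.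

In electronic energy the pentafluorophenyl member shows a reaction energy of -8.8 kcal/mol, the cyclopropyl member one of -5.8 kcal/mol; the pentafluorophenyl member's reaction energy is the lower of the two, by 3.0 kcal/mol.

In free energy, -8.7 kcal/mol is computed as the reaction energy of the pentafluorophenyl member, -6.1 kcal/mol as that of the cyclopropyl member: a difference of 2.6 kcal/mol, and the pentafluorophenyl member lies lower.

On paper, the cyclopropyl member's reaction forwards and the pentafluorophenyl member's backwards add up to an exchange, whose energy is the cyclopropyl member's reaction energy less the pentafluorophenyl member's.

From electronic energy to free energy, +0.1 kcal/mol is the shift of the pentafluorophenyl member's reaction energy and -0.3 kcal/mol that of the cyclopropyl member's; that takes the difference from +3.0 kcal/mol to +2.6 kcal/mol: a change of 0.4 kcal/mol.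

For 196 pairs from 185 reactions of the class, by size, reaction energies shift by 0.5 kcal/mol in the median and differences change by 0.6 kcal/mol; eight in ten differences change by no more than 1.2 kcal/mol; a lower member can be named in electronic energy in 145 pairs: in free energy the same member is lower in 136, the other in none, and the call is too close in 9; this pair is part of that count.

Given a further pair from this class, the difference in free energy can be put equal to the one in electronic energy, a rule that is off by 1.2 kcal/mol or less eight times out of ten; of the 145 ranked pairs the ranking survives in 136; in this class one reaction energy alone shifts no more than a difference changes: 0.5 kcal/mol against 0.6 kcal/mol in the median; agreement between the two settings is counted; the accuracy of the harmonic treatment is a separate matter.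

For this pair the rule is off by 0.4 kcal/mol, a miss within the 1.2 kcal/mol that covers eight pairs in ten; and the pentafluorophenyl member keeps the lower reaction energy from electronic energy to free energy.

How often such an estimate holds was counted on some computed cases of the class; for further cases it may hold less often.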